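What path does the exchange `C[CH:1](C)[CH:9]=O.N[CH:4](N)O>>N[C:4](N)(O)[CH:9]=O.C[CH2:1]C` take, and how high is its barrier?

The answer has to settle four things: how high the barrier is, where the transition state lies, in what sequence the bonds change and how many stages the path has.

In the first molecule, C9 is the carbon of an aldehyde group and is bonded to C1, which also carries two methyl groups and a hydrogen. In the second molecule, C4 carries two amino groups, a hydroxyl group and H4. On the right of the arrow, the aldehyde group sits on C4, next to the two amino groups and the hydroxyl group. The former H4 sits on C1, the middle carbon of a chain of three carbons. C4-H4 and C1-C9 break; H4-C1 and C4-C9 form. The reacting atoms C1, C9, C4 and H4 make a ring of four atoms at the transition state.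

From the structures alone, the forecaster reasoned that a four-centre exchange between saturated fragments would be costly, but it was mistaken to treat both as saturated, since C9 is a carbonyl carbon with a pi bond. On that mistaken premise, it expected no pi system to relay the electrons, and it expected the breaking carbon-carbon bond to gain nothing from conjugation. The forecaster thought the migrating hydrogen would have to bridge two carbons at once.

The forecaster reasoned that the substituents would set a direction. The three heteroatoms on C4 should make H4 strongly hydridic and should prop up the cationic centre left behind at C4. C1 was thought to be a reasonable acceptor for that hydride. The forecaster expected the hydrogen motion to lead, so H4 would move toward C1 and the C4-H4 bond would loosen. It expected C9 to be pulled over to C4 as C1-C9 finally gave way, which would make H4-C1 change before C1-C9. The forecaster pictured a path in two stages, a hydrogen-transfer stage that would be followed by a carbon-transfer stage. The forecaster reasoned that the heavier carbon motion would come later, and it expected a central transition state. The forecaster concluded that the heteroatoms would still leave the cleavage of the carbon-carbon bond costly, taking that bond to be unactivated despite the carbonyl group at C9.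

The answer now turns from the structures to the calculation. What follows is electronic energy at B3LYP-D3(BJ)/def2-SVP in the gas phase wherever nothing else is named, with each barrier counted from the complex of the two partners. For the bonds, by bond order is meant the Wiberg bond order in the IAO basis.

Two points of the stretch serve this answer, one near its start and one just beyond the summit. At each, the molecule is read through the four bonds of the ring. 2% into the stretch of the path in which the bonds change, the electronic energy at B3LYP-D3(BJ)/def2-SVP in the gas phase stands at 18.6 kcal/mol above the complex of the two partners; H4-C1 is 2.32 Å long (bond order 0.00), C4-C9 is 2.60 Å long (0.03), C4-H4 is 1.11 Å long (0.78), C1-C9 is 1.54 Å long (0.96).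

The next thing to locate is the summit of the path. The transition state lies at 48% of the stretch of the path in which the bonds change.

How high is that summit? The calculation gives a 76.3 kcal/mol barrier in electronic energy above the complex of the two partners at B3LYP-D3(BJ)/def2-SVP in the gas phase. Beside it stands an 84.4 kcal/mol barrier in electronic energy above the complex of the two partners at ωB97M-V/def2-TZVP//B3LYP-D3(BJ)/def2-SVP in the gas phase. The blind forecast of 62.0 kcal/mol for the barrier in electronic energy above the complex of the two partners at B3LYP-D3(BJ)/def2-SVP in the gas phase lies 14.3 kcal/mol under the calculated value.

On the place of the saddle point, the blind forecast that the transition state would be central holds: judged by how far the bond changes have come, the transition state is central.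

Where along the stretch does each bond reach the midpoint of its change? C4-H4 is half changed at 33% of the stretch of the path in which the bonds change, and C1-C9 is half changed at 45% of that stretch. C4-C9 is half changed at 52% of that stretch, and H4-C1 is half changed at 55% of that stretch.

The summit itself allows a comparison bond by bond. At the transition state, C4-H4 is further along than C1-C9, and C1-C9 is further along than H4-C1 at the transition state.

Now the sequence. The blind forecast that H4-C1 would change before C1-C9 along the path has the numbers leaning against it: they put C1-C9 ahead, though not by enough on every measure for a firm call.

For the course of the whole path, the forecast that the path would run in two stages does not hold: the path runs in one stage.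

The second point shows the four bonds of the ring just beyond the summit. 50% into the stretch of the path in which the bonds change, the electronic energy at B3LYP-D3(BJ)/def2-SVP in the gas phase stands at 75.0 kcal/mol above the complex of the two partners; H4-C1 is 1.46 Å long (bond order 0.28), C4-C9 is 2.09 Å long (0.41), C4-H4 is 1.90 Å long (0.05), C1-C9 is 2.04 Å long (0.35). At 50% of that stretch the path is not yet at its end: the energy there lies 73.7 kcal/mol above the minimum at the product end of the path. The whole step carries a reaction energy in electronic energy between the minima at the two ends of the path at B3LYP-D3(BJ)/def2-SVP in the gas phase that comes to 1.3 kcal/mol.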